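`COC(OC)[C:1]1([N+:8](=[O:7])[O-:5])CCC[CH2:3]1`

H3-O5 has to be made, and H3-C3 and C1-N8 have to be broken, in this reaction: `COC(OC)[C:1]1([N+:8](=[O:7])[O-:5])CCC[CH2:3]1>>COC(OC)[C:1]1=[CH:3]CCC1.[N:8](=[O:7])[OH:5]`. As drawn, from left to right, this step is a five-centre loss of nitrous acid from a nitroalkane.

What is the molecule on the left? The reactant is a cyclopentane. C1 is a ring atom that carries no hydrogen and bears two groups, a nitro group and a dimethoxymethyl group. The nitro group consists of N8, O7 and O5, with a formal positive charge on N8 and a formal negative charge on O5. The dimethoxymethyl group is a carbon with one hydrogen and two methoxy groups, bonded to C1 through that carbon. C3 is a ring neighbour of C1 and bears two hydrogens, one of them H3.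

What stands on the right? There are two molecules. One is a cyclopentene with the dimethoxymethyl group on C1. The other is nitrous acid, in which N8 is bonded to O7 and O5, and O5 carries the former H3.

What else differs between the two sides? H3 passes from C3 to O5. C3-C1 rises to a double bond, and C3 ends with one hydrogen. The formal charges on N8 and O5 are gone.

Reaction energies are differences between the separate, relaxed molecules of the two sides; the energies are electronic, in the gas phase; both levels are run on one set of geometries, from B3LYP-D3(BJ)/def2-SVP. This step's reaction energy is 25.9 kcal/mol at B3LYP-D3(BJ)/def2-SVP and 18.2 kcal/mol at B3LYP-D3(BJ)/def2-TZVP; that is a shift of -7.7 kcal/mol. In this class, with 94 steps counted, the median shift is -6.4 kcal/mol, with eight of ten between -7.4 kcal/mol and -5.5 kcal/mol; not among those counted, this step lies under that span. Given a further step of the class, the reaction energy at B3LYP-D3(BJ)/def2-TZVP is estimated as the one at B3LYP-D3(BJ)/def2-SVP less 6.4 kcal/mol, usually to within 1.0 kcal/mol, that span's farthest reach from its median; what the margin covers is the shift's spread among the counted steps, not the error of either level. Applied to this step, the rule turns 25.9 kcal/mol into 19.5 kcal/mol (less 6.4 kcal/mol); the value computed at B3LYP-D3(BJ)/def2-TZVP is 18.2 kcal/mol, 1.3 kcal/mol away, outside the margin; without the median shift the two values lie 7.7 kcal/mol apart.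

How often such an estimate holds was counted on some computed cases of the class; for further cases it may hold less often.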